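The ring of atoms in which the bonds change comes out of the reaction as drawn: `CO[B:7](OC)[CH2:2]/[CH:3]=[CH:9]\C.FC(F)(F)[CH:1]=[O:5]>>CO[B:7](OC)[O:5][C@H:1](C(F)(F)F)[C@H:9](C)[CH:3]=[CH2:2]`. The step drawn here, read from left to right, is an allylboration of an aldehyde. At the saddle point that ring has six atoms, B7, C2, C3, C9, C1 and O5 in turn, in a boat shape, with O5 closing back on B7. The boronic ester carries two methoxy groups on B7, and the third bond of B7 runs to the methylene carbon C2. C2 is joined to C3, and C3 is double-bonded to C9, which bears a methyl group and one hydrogen; as drawn, that methyl group and C2 stand cis across the double bond. The aldehyde has C1 double-bonded to O5, with a hydrogen and a trifluoromethyl group on C1. Two bonds form, C9-C1 and B7-O5, and one breaks, C2-B7. C3-C2 rises to a double bond, C9-C3 drops to a single bond, and O5-C1 drops to a single bond. In the product, `[CH2:2]=[CH:3][C@@H:9](C)[C@H:1]([O:5][B:7](OC)OC)C(F)(F)F`, the new carbon-carbon bond links two adjacent stereocentres: C9 bears the methyl group, a hydrogen and the vinyl group made of C3 and C2, while C1 bears the trifluoromethyl group, a hydrogen and O5. B7 bears three oxygen atoms, the two methoxy oxygens and O5. The two barriers are taken from the separated molecules; one level serves throughout, B3LYP-D3(BJ)/def2-SVP in the gas phase, for geometries and harmonic frequencies too; in this class two molecules meet at the saddle point. The energy that vibrations keep at absolute zero, the zero-point energy, differs between starting point and saddle point: that difference is added to the electronic barrier. With zero-point energy the barrier of this step reads 7.0 kcal/mol, in electronic energy 5.5 kcal/mol: they differ by the correction, +1.5 kcal/mol. In the 56 steps counted for this class the median correction is +1.9 kcal/mol, four in five from +1.4 kcal/mol to +2.4 kcal/mol; this step's correction lies inside that range. To estimate a further step of this class, add 1.9 kcal/mol to its electronic barrier and expect to be within 0.5 kcal/mol, as for at least four in five counted steps. The rule's answer for this step is 7.4 kcal/mol, the calculated barrier 7.0 kcal/mol; they part by 0.4 kcal/mol: inside the margin. On the same geometries the more reliable ωB97M-V/def2-TZVP gives this step an electronic barrier of 13.6 kcal/mol.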